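Study notes, structures only for now. The step as drawn: `[CH:6](COc1[c:5]c(c(O)c(c1)COCc1cc(cc(Cl)c1O)O)Cl)=[CH2:7]>>c1(Cl)c(c(cc2OC[C@@H:6]([CH2:7])[c:5]21)COCc1c(O)c(cc(c1)O)Cl)O`

C5 is the aryl carbon with the open valence. One ring neighbour of C5 carries chlorine, and the other carries the allyl ether oxygen. From that oxygen a methylene group runs to C6, the inner alkene carbon, which bears one hydrogen. C7 is the terminal methylene of the same alkene. Further round the ring, a hydroxyl group sits beside the chlorine carbon. The second chlorinated ring hangs on a methylene-oxygen-methylene link, several bonds from the reacting atoms.

The step is an attack of an aryl radical on an allyl group that makes a five-membered ring.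

Bookkeeping for the bonds: C6-C5 forms. C7-C6 becomes single. Nothing is drawn as breaking. In the product, C6 is a ring carbon and C7 is a methylene outside the new ring, carrying the open valence.

Open questions, in my order. How far apart are C6 and C5 at the saddle point? How much has C7-C6 stretched from the drawn double bond there? Then, how large is the barrier, and where does the step finish in energy?

Geometry comes next. The computation finds C6-C5 at 2.38 Å at the saddle point, alongside C7-C6 measuring 1.34 Å at the transition state. For the alkene bond, the comparison is C7-C6 measuring 1.32 Å at the reactant end. Next come C6-C5 measuring 1.52 Å at the path's product end and C7-C6 measuring 1.48 Å at the path's end.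

Now the energies, and a note for later on what they mean: energies are gas-phase electronic energy, measured from the minimum on the reactant side. The neural network potential OrbMol v2 provided coordinates and energies.

How high is the climb to the ring closure? This step has a barrier that comes to 1.0 kcal/mol. And where does it finish? The closure comes with a -36.6 kcal/mol reaction energy from one end of the path to the other. The path was traced from a single initial conformer. The potential approximates ωB97M-V with def2-TZVPD.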